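`[Rh+2:4]<-1<-2<-3<-4(<-[c]5(C)[c]4(C)[c-]1(C)[c]2([c]53C)C)(<-[n:6]1c(c2ccc(cc2cc1-c1scc[cH:5]1)C)N1CCCCC1)[O:3]C(=[O:1])C(C)(C)C`

A: The organic partner is an isoquinoline held on Rh4 through N6, with a piperidine ring on one carbon beside N6, a thiophene on the other, and a methyl on the benzo ring; the thiophene carbon C5 carries H5. Here is the step: `[Rh+2:4]<-1<-2<-3<-4(<-[c]5(C)[c]4(C)[c-]1(C)[c]2([c]53C)C)(<-[n:6]1c(c2ccc(cc2cc1-c1scc[cH:5]1)C)N1CCCCC1)[O:3]C(=[O:1])C(C)(C)C>>[Rh+2:4]<-1<-2<-3<-4<-5(<-[O:3]=C(C(C)(C)C)[OH:1])([c:5]6c(-c7cc8cc(ccc8c(N8CCCCC8)[n:6]75)C)scc6)<-[c-]5([c]1(C)[c]4([c]2([c]35C)C)C)C`

B: The ligands on Rh4 at the start include pentamethylcyclopentadienyl and pivalate. The pivalate holds on through O3, and O1 stands free.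

A: What happens to them?

B: What happens here is a carbon-hydrogen cleavage at rhodium in which a bound carboxylate takes the hydrogen. In the drawing Rh4-C5 and H5-O1 form while C5-H5 breaks. At the start C5 touches Rh4, though the drawing shows no bond. Opening the carboxylate chelate comes before this step and is not in the barrier.

A: Where do the figures come from?

B: The energies and geometries were computed with OrbMol v2, which is a neural network potential. The whole holds one positive charge, and no counterion was included.

A: And the forecast?

B: The forecaster saw a note on the starting form, the drawing and the kind of step, and no number. It reasoned that with N6 on the metal, the pivalate held through O3 alone and C5 already touching Rh4, much of the cost of opening the carboxylate and bringing up the thiophene had been paid before the counted minimum. Electron-rich C5 also invited electrophilic attack by the cationic metal, and pivalate, a fairly strong internal base, could reach H5 with O1 through a compact six-membered arrangement, which together pointed to a low barrier. Against that it set the crowded pentamethylcyclopentadienyl ring pressing on the bulky twisted isoquinoline, the piperidine crowding the metal further, and the angular strain of a five-membered metallacycle fused to a five-membered thiophene, all of which it judged able to raise the barrier only slightly. It pictured a saddle fairly late in metal-carbon bonding, with C5-H5 substantially stretched and the proton roughly midway but still nearer carbon. The product, it reasoned, gained a strong metal-aryl bond and kept the neutral acid on the metal through O3, which made the step mildly downhill, with the strain limiting the gain.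

A: And the calculation?

B: OrbMol v2 imitates ωB97M-V/def2-TZVPD; a small network taught at that level on similar steps corrected the electronic energies. The energies come next. The scale is gas-phase electronic energy, from the starting form. The path climbs over an activation barrier of 8.9 kcal/mol. The path began from one initial conformer. The guess for the barrier, 10.0 kcal/mol, came out 1.1 kcal/mol too high.

A: And the far side?

B: The step ends 7.0 kcal/mol below its start. The guess of -3.0 kcal/mol for end minus start came out 4.0 kcal/mol too high. The end form faces 15.9 kcal/mol for the reverse step. Electronic energies contain no zero-point energy, and a hydrogen moves in this step.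

A: What happens at the metal?

B: Before the step Rh4-C5 is 2.51 Å, at the transition state 2.18 Å, after the step 2.02 Å. On Rh4-C5 at the saddle the forecaster offered 2.19 Å, which is 0.01 Å too long.

A: And the hydrogen?

B: C5-H5 runs from 1.09 Å before the step to 1.32 Å in the transition state. The guess of 1.34 Å for C5-H5 in the transition state ended up 0.02 Å too long. H5-O1 is 1.29 Å at the transition state and 0.98 Å after the step. At the transition state the angle C5-H5-O1 comes to 171°.

A: And the oxygen that stays on the metal?

B: Rh4-O3 passes from 2.09 Å before the step to 2.13 Å in the transition structure and to 2.18 Å after the step. At the transition state the angle O3-Rh4-C5 comes to 92°. The angle N6-Rh4-C5 goes from 77° at the saddle point to 79° after the step.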